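`CCC[C@H:1]1[CH2:8][C:3](=O)[O:9]1>>CCC[CH:1]=[O:9].O=[C:3]=[CH2:8]`

`CN(C)C(=O)[C@H:1]1[CH2:8][C:3](=O)[O:9]1>>CN(C)C(=O)[CH:1]=[O:9].O=[C:3]=[CH2:8]`

The pair shown is made of two reactions of a single class: from left to right as drawn, a [2+2] cycloreversion of a beta-lactone to a ketene and a carbonyl compound each time.

The single change between the two structures is one group: a propyl group in the propyl member, a dimethylcarbamoyl group, bound through its carbonyl carbon, in the dimethylcarbamoyl member. Each left-hand side is one molecule, a beta-lactone whose four-membered ring holds three carbons and one oxygen. Around that ring run C1, C8, C3 and O9, with C3 carrying a carbonyl oxygen outside the ring and C8 a methylene carbon. Each right-hand side is two molecules: an aldehyde, built on C1 and O9, and ketene, built on C8 and C3 with that carbonyl oxygen. For both members the same bonds differ between the two sides. The ring bonds C8-C1 and O9-C3 are gone. C1-O9, a single bond on the left, rises to a double bond, the aldehyde carbonyl; C8-C3, also single on the left, rises to a double bond, the carbon-carbon bond of ketene. The changed group stands directly on C1, an atom whose bonds change: on a ring carbon bonded to O9 and C8 on the left-hand side, on the aldehyde carbon on the right-hand side. Ketene carries no part of it.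

One definition serves both members: right-hand side less left-hand side, taken between the separate, relaxed molecules of the two sides; structures are not part of the comparison: reactants and products are the gas-phase ones in both media; the reaction energies compared are electronic ones, from the single level B3LYP-D3(BJ)/def2-SVP; a difference of 1.0 kcal/mol or less is too close to call; above that, the lower reaction energy is the more negative or less positive one. Taken in the gas phase, the reaction energy is 30.9 kcal/mol in the propyl member's case and 33.2 kcal/mol in the dimethylcarbamoyl member's: the propyl member is lower in reaction energy by 2.3 kcal/mol. In a conductor-like polarizable continuum model of acetonitrile the reaction energy of the propyl member is 31.3 kcal/mol and that of the dimethylcarbamoyl member 34.4 kcal/mol: the propyl member is lower in reaction energy by 3.1 kcal/mol. The difference, the dimethylcarbamoyl member's reaction energy less the propyl member's, is what a formal exchange would cost or give: the dimethylcarbamoyl member's reaction forwards together with the propyl member's backwards. The propyl member's reaction energy shifts by +0.4 kcal/mol between the gas phase and the conductor-like model of acetonitrile; the dimethylcarbamoyl member's shifts by +1.2 kcal/mol: the difference goes from +2.3 kcal/mol to +3.1 kcal/mol, a change of 0.8 kcal/mol. Within the class (170 counted pairs from 138 reactions), the median shift of a reaction energy is 0.4 kcal/mol in size, the median change of a difference 0.5 kcal/mol; eight in ten differences change by 1.0 kcal/mol or less; a lower member can be named in the gas phase in 136 pairs: in the conductor-like model of acetonitrile the same member is lower in 129, the other in none, and the call is too close in 7; that count includes this pair. For one more pair from the class, no correction is applied: the difference in the gas phase is taken over in the conductor-like model of acetonitrile, and eight times out of ten that misses by 1.0 kcal/mol or less; in 129 of the 136 ranked pairs the lower member stays the same; here the difference is no steadier than a single reaction energy, whose median shift is 0.4 kcal/mol against 0.5 kcal/mol; the counts compare one setting with the other and give no verdict on the continuum model. Carried over unchanged, this pair's difference would be off by 0.8 kcal/mol, within the 1.0 kcal/mol allowed; the propyl member stays the lower member, in the gas phase and in the conductor-like model of acetonitrile.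

How often such an estimate holds was counted on some computed cases of the class; for further cases it may hold less often.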